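I start with the drawing: `Br[C:9]#[N+:8][O-:4].O=C(OCc1ccccc1)[CH:3]=[CH2:1]>>O=C(OCc1ccccc1)[C@H:3]1[O:4][N:8]=[C:9](Br)[CH2:1]1`. On the left, C9 carries bromine and is triply bonded to N8. N8 carries a formal plus charge, and O4, bonded to N8, carries a formal minus charge. In the other molecule, C3 carries the ester group and is doubly bonded to C1, a methylene end. Two bonds must form: C9-C1 and O4-C3. C1-C3 drops to a single bond. C9-N8 is drawn triple on the left and double on the right. The formal charges are gone on the right. The product holds a ring of five atoms, with bromine on C9 and the ester group on C3.

The step drawn here, read from left to right, is a 1,3-dipolar cycloaddition of a nitrile oxide to an alkene.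

At the saddle point the reacting atoms form a ring of five atoms. The shape is s-cis: the non-reacting carbonyl group on C3 has its oxygen on the same side of its bond to C3 as the double bond C1-C3.

Now I need a height for this saddle point. How high is it? How far does that height move on the same geometries when I change the level of theory? How far does it move when a continuum surrounds the molecules?

I fix the convention now: unless something else is named, an energy here is an electronic energy at ωB97M-V/def2-TZVP on geometries from B3LYP-D3(BJ)/def2-SVP in the gas phase and a barrier is counted from the separated molecules. The calculation gives a barrier of 7.7 kcal/mol in electronic energy above the separated molecules at ωB97M-V/def2-TZVP//B3LYP-D3(BJ)/def2-SVP in the gas phase.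

I hold that number and turn to the level of theory. Keeping the structures of the saddle point and of the minima on both sides as B3LYP-D3(BJ)/def2-SVP gave them, the barrier in electronic energy above the separated molecules in the gas phase is 2.6 kcal/mol at B3LYP-D3(BJ)/def2-SVP, 3.2 kcal/mol at PBE0-D3(BJ)/def2-SVP, 9.8 kcal/mol at ωB97X-D/def2-TZVP and 7.7 kcal/mol at ωB97M-V/def2-TZVP. I take the comparisons one at a time, each against the level of the geometry. Set against B3LYP-D3(BJ)/def2-SVP, PBE0-D3(BJ)/def2-SVP//B3LYP-D3(BJ)/def2-SVP moves the barrier, counted from the separated molecules, by 0.6 kcal/mol: the two values count as about the same; both barriers are in electronic energy in the gas phase. I move on to the next comparison. Set against B3LYP-D3(BJ)/def2-SVP, ωB97X-D/def2-TZVP//B3LYP-D3(BJ)/def2-SVP raises the barrier, counted from the separated molecules, by 7.2 kcal/mol; both barriers are in electronic energy in the gas phase.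

Last come the surroundings of the molecules. I try four continuum models in turn. At B3LYP-D3(BJ)/def2-SVP, in electronic energy, a conductor-like polarizable continuum model of acetonitrile in place of the gas phase moves the barrier, counted from the separated molecules, by 0.9 kcal/mol: the two values count as about the same. I keep that solvent and swap the model. At B3LYP-D3(BJ)/def2-SVP, in electronic energy, the SMD (solvation model based on density) continuum model of acetonitrile in place of the gas phase moves the barrier, counted from the separated molecules, by 0.5 kcal/mol: the two values count as about the same. Now I change the solvent. At B3LYP-D3(BJ)/def2-SVP, in electronic energy, a conductor-like polarizable continuum model of toluene in place of the gas phase moves the barrier, counted from the separated molecules, by 0.5 kcal/mol: the two values count as about the same. One model remains. At B3LYP-D3(BJ)/def2-SVP, in electronic energy, the SMD (solvation model based on density) continuum model of toluene in place of the gas phase moves the barrier, counted from the separated molecules, by 0.1 kcal/mol: the two values count as about the same.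

Where does the step lead? The path shows a -38.7 kcal/mol reaction energy in electronic energy between the minima at the two ends of the path at B3LYP-D3(BJ)/def2-SVP in the gas phase. The step has a -47.3 kcal/mol reaction energy in electronic energy between the minima at the two ends of the path at ωB97M-V/def2-TZVP//B3LYP-D3(BJ)/def2-SVP in the gas phase.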